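Which rings can close when this dipole meets this alkene, and how high is the barrier to each?

Let us begin with the drawings. The dipole is `CC(C)/[CH:2]=[S+:6]/[O-:9]`: C2 carries an isopropyl group and one hydrogen and is double-bonded to S6, and S6 carries O9. O9 bears the negative charge and S6 the positive one. The alkene is `CC[C:3](C)=[CH2:7]`: C3 carries a methyl and an ethyl group, and C7 is a bare methylene end. The two ends of the dipole are C2 and O9, with S6 in the middle, and the two ends of the double bond are C3 and C7.

Each end of the dipole takes one alkene carbon, and there are two ways to pair them. One pairing makes C2-C3 and O9-C7, as in `CC(C)/[CH:2]=[S+:6]/[O-:9].CC[C:3](C)=[CH2:7]>>CC[C@@:3]1(C)[C@H:2](C(C)C)[S:6][O:9][CH2:7]1`: this is the substituted carbon at carbon. The other pairing makes C2-C7 and O9-C3, as in `CC(C)/[CH:2]=[S+:6]/[O-:9].CC[C:3](C)=[CH2:7]>>CC[C@@:3]1(C)[O:9][S:6][C@@H:2](C(C)C)[CH2:7]1`: this is the substituted carbon at oxygen. Each pairing comes under two names, endo and exo, which gives four paths. In all four, C2-S6 drops to a single bond, and so does C3-C7. Every drawn product holds a ring of five atoms.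

The forecaster reasoned that C7 would be the nucleophilic end of the alkene and that C2 would be the electrophilic end of the dipole. It expected that C7 would bond to C2 and O9 to C3. The forecaster argued that the C2-C3 pairing would force two substituted centres to bond directly. The forecaster expected that both paths with the substituted carbon at carbon would lie well above the other two. The forecaster judged that exo would lie below endo in each pairing because the isopropyl group would stay clear of the alkene's groups.

What follows is electronic energy at ωB97M-V/def2-TZVP on geometries from B3LYP-D3(BJ)/def2-SVP in the gas phase wherever nothing else is named, with each barrier counted from the separated molecules. The blind forecast that the barriers would rise in the order the exo substituted carbon at oxygen path, the endo substituted carbon at oxygen path, the exo substituted carbon at carbon path and the endo substituted carbon at carbon path holds as far as the calculation tells them apart: in rising order of the barrier in electronic energy above the separated molecules at ωB97M-V/def2-TZVP//B3LYP-D3(BJ)/def2-SVP in the gas phase: the endo substituted carbon at oxygen path, 16.9 kcal/mol, and the exo substituted carbon at oxygen path, 17.0 kcal/mol, about the same; the endo substituted carbon at carbon path, 24.0 kcal/mol, and the exo substituted carbon at carbon path, 24.1 kcal/mol, about the same.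

Inside the oxygen pairing, the barrier in electronic energy above the separated molecules at ωB97M-V/def2-TZVP//B3LYP-D3(BJ)/def2-SVP in the gas phase of the exo substituted carbon at oxygen path and that of the endo substituted carbon at oxygen path lie 0.1 kcal/mol apart, which counts as about the same. The endo substituted carbon at oxygen path and the exo substituted carbon at oxygen path lie too close to name a winner. Across the two pairings, the barrier in electronic energy above the separated molecules at ωB97M-V/def2-TZVP//B3LYP-D3(BJ)/def2-SVP in the gas phase of the endo substituted carbon at carbon path lies 7.1 kcal/mol above that of the endo substituted carbon at oxygen path.

What do the transition states look like? The charges are IAO charges and the bond orders are of Wiberg's kind, in the IAO basis, at B3LYP-D3(BJ)/def2-SVP. The transition state is early in all four paths. The saddle points of the carbon pairing show lengths of 2.26 Å for C2-C3 and 2.09 Å for O9-C7 at the transition state of the endo substituted carbon at carbon path and lengths of 2.26 Å for C2-C3 and 2.08 Å for O9-C7 at the transition state of the exo substituted carbon at carbon path. C2-C3 and O9-C7 are about equally far along at the transition state of the endo substituted carbon at carbon path, and at the transition state of the exo substituted carbon at carbon path, C2-C3 and O9-C7 are about equally far along. The saddle points of the oxygen pairing show lengths of 2.19 Å for C2-C7 and 2.35 Å for O9-C3 at the transition state of the endo substituted carbon at oxygen path and lengths of 2.19 Å for C2-C7 and 2.33 Å for O9-C3 at the transition state of the exo substituted carbon at oxygen path.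

The charges come next. In the oxygen pairing the alkene ends show C7 with a charge of -0.31 e at the transition state of the endo substituted carbon at oxygen path beside C3 with a charge of 0.11 e. In the carbon pairing they show C3 with a charge of -0.01 e at the transition state of the endo substituted carbon at carbon path beside C7 with a charge of -0.19 e. For the oxygen end of the dipole, in rising order of the charge on O9 at the transition state: the endo substituted carbon at oxygen path, -0.76 e, and the exo substituted carbon at oxygen path, -0.76 e, about the same; the endo substituted carbon at carbon path, -0.69 e, and the exo substituted carbon at carbon path, -0.69 e, about the same.

Does the charge on O9 go along with the barrier here?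

Among the four paths, in every pair that differs in both, the lower barrier in electronic energy above the separated molecules at ωB97M-V/def2-TZVP//B3LYP-D3(BJ)/def2-SVP in the gas phase goes with the more negative charge on O9 at the transition state.

Now the reaction energies. In rising order of the reaction energy in electronic energy between the separate, relaxed molecules of the two sides at ωB97M-V/def2-TZVP//B3LYP-D3(BJ)/def2-SVP in the gas phase: the endo substituted carbon at oxygen path, -38.7 kcal/mol, and the exo substituted carbon at oxygen path, -38.2 kcal/mol, about the same; the endo substituted carbon at carbon path, -31.5 kcal/mol, and the exo substituted carbon at carbon path, -31.3 kcal/mol, about the same.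

Does the reaction energy go along with the barrier here?

Among the four paths, in every pair that differs in both, the lower barrier in electronic energy above the separated molecules at ωB97M-V/def2-TZVP//B3LYP-D3(BJ)/def2-SVP in the gas phase goes with the lower reaction energy between the separate, relaxed molecules of the two sides.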